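What could the forecaster see, and what not? It saw the structures and the bonds that change. It saw no number of the calculation, no length and no energy. What it had was the drawing: `CC[C:1](=[O:8])/[C:3](c1ccco1)=[C:5](/C)[O:6][SiH3:9]>>CC/[C:1]([O:8][SiH3:9])=[C:3](\c1ccco1)[C:5](C)=[O:6]`.

As drawn, from left to right, this step is a 1,5-shift of a silyl group between the two oxygens of a silyl enol ether of a 1,3-dicarbonyl compound.

Read the drawing atom by atom. On the left the silyl group sits on O6, C3 and C5 share a double bond, and C1 carries the carbonyl oxygen O8. On the right the silyl group sits on O8, C1 and C3 share the double bond, and C5 carries the carbonyl oxygen O6. So O8-Si9 forms and O6-Si9 breaks. C1-C3 rises to a double bond, C3-C5 drops to a single bond, C5-O6 rises to a double bond and O8-C1 drops to a single bond. The furan ring stays on C3, the ethyl group on C1 and the methyl group on C5.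

What can be reasoned from that drawing alone? The forecaster reasoned that the ethyl group and the methyl group would be nearly equivalent, which would leave the two ends close in energy. It reasoned that silicon passing between two oxygens of comparable basicity should go through an almost symmetric transition state, so it expected a central saddle point. The forecaster pictured silicon held between the two oxygens, and it expected both silicon-oxygen bonds to be stretched beyond a normal single bond. It reasoned that the ethyl group on the conjugated enone should slightly favour the reactant side. It therefore expected the breaking O6-Si9 to be a hair shorter than the forming O8-Si9, a mistaken inference, since by Hammond's postulate a favoured reactant implies a later saddle point, with the breaking bond the longer one. For the height, the forecaster reasoned that a parent silyl group and a pre-organized cis geometry should make the shift fast. It judged the entropic cost small because the motion would be intramolecular. The forecaster concluded with one figure for the barrier.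

What has to be known to test all this? Three things: where silicon stands at the saddle point, how far the bonds have come there, and how high that point lies.

First, is there a saddle point at all for this shift? The optimised structure has a single imaginary frequency of 236i cm-1. What moves in that mode? Of the stretching of the two forming and breaking bonds in the imaginary mode, O8-Si9 makes up 48%.

Next, the distances. Silicon starts out bound to O6, with an O6-Si9 distance of 1.74 Å at the reactant end of the path. At the saddle point the calculation places an O6-Si9 distance of 1.90 Å at the transition state. The forecast of 1.90 Å for O6-Si9 was exactly right, which counts as a hit. On the far side the same structure shows an O8-Si9 distance of 1.90 Å. The forecast of 1.93 Å for O8-Si9 was 0.03 Å too long, which counts as a hit. The path closes with an O8-Si9 distance of 1.73 Å at the product end of the path.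

Distances alone leave the electrons unseen, so bond orders and charges come next. For both, the charges are IAO charges and the bond orders are of Wiberg's kind, in the IAO basis, at B3LYP-D3(BJ)/def2-SVP. The two silicon-oxygen bonds show an O8-Si9 bond order of 0.47 at the transition state and an O6-Si9 bond order of 0.47. Along the carbon chain the structure has a C1-C3 bond order of 1.32 and a C3-C5 bond order of 1.31. The two carbon-oxygen bonds show a C5-O6 bond order of 1.41 and an O8-C1 bond order of 1.40. The three atoms of the bridge begin with -0.52 e on O6 at the reactant end of the path, -0.44 e on O8 and 0.86 e on Si9. The saddle point has -0.46 e on O6 at the transition state, -0.47 e on O8 and 0.84 e on Si9.

How far along the path does that put the structure? O8-Si9 has made 57% of its change in bond order, and O6-Si9 has made 41% of its change in bond order. On average the two forming and breaking bonds stand at 49% of their change in bond order, with a synchronicity of 0.84 at the transition state. The blind forecast that the transition state would be central holds: the saddle point is central.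

That leaves the height, and a height needs a convention. Unless something else is named, an energy here is a free energy (harmonic, 1 M) at ωB97M-V/def2-TZVP on geometries from B3LYP-D3(BJ)/def2-SVP in the gas phase, and a barrier is counted from the minimum at the reactant end of the path. Between the two ends the calculation finds a reaction energy in free energy (harmonic, 1 M) between the minima at the two ends of the path at ωB97M-V/def2-TZVP//B3LYP-D3(BJ)/def2-SVP in the gas phase that comes to -1.2 kcal/mol. The climb to the saddle point comes out as a barrier of 2.3 kcal/mol in free energy (harmonic, 1 M) above the minimum at the reactant end of the path at ωB97M-V/def2-TZVP//B3LYP-D3(BJ)/def2-SVP in the gas phase. The blind forecast of 12.0 kcal/mol for the barrier in free energy (harmonic, 1 M) above the minimum at the reactant end of the path at ωB97M-V/def2-TZVP//B3LYP-D3(BJ)/def2-SVP in the gas phase was 9.7 kcal/mol too high.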